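`CC(C)[O:4][C:9]1(CC(F)F)[N:1]=[N:2]1`

C9-N1 and C9-N2 are the two bonds that have to break in `CC(C)[O:4][C:9]1(CC(F)F)[N:1]=[N:2]1>>CC(C)[O:4][C:9]CC(F)F.[N:1]#[N:2]`, and no new bond is drawn. N1-N2, drawn double in the ring, is drawn triple in `N#N`, and C9 remains in `CC(C)[O:4][C:9]CC(F)F`, still bound to O4 and to its carbon chain. The second reactant of this comparison is `COCC[C:9]1([O:4]C(C)C)[N:1]=[N:2]1`, the methoxymethyl member, and it loses its nitrogen in the same way. Each reactant holds a three-membered ring of one carbon and two nitrogens, with an isopropoxy group on the ring carbon. The one change lies at the end of the chain: a difluoromethyl group in one member, a methoxymethyl group in the other. That group is attached to the methylene carbon on C9, and it stands not on an atom that loses a bond but on a neighbour of one.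

What does a change at this remove do to the barrier? How far has each carbon-nitrogen bond come at the transition state, and what charge sits on the three ring atoms there? For the energies, unless something else is named, an energy here is an electronic energy at ωB97M-V/def2-TZVP on geometries from B3LYP-D3(BJ)/def2-SVP in the gas phase and a barrier is counted from the reactant at its lowest located minimum. Across the pair, from the methoxymethyl member to the difluoromethyl member the barrier in electronic energy above the reactant at its lowest located minimum at ωB97M-V/def2-TZVP//B3LYP-D3(BJ)/def2-SVP in the gas phase goes down by 1.5 kcal/mol, from 31.6 kcal/mol to 30.1 kcal/mol. Alongside that, the barrier in electronic energy above the reactant at its lowest located minimum at B3LYP-D3(BJ)/def2-SVP in the gas phase for the methoxymethyl member, 30.2 kcal/mol, is higher than that for the difluoromethyl member, 27.9 kcal/mol.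

Now the transition states themselves. Charges are IAO charges and bond orders are Wiberg bond orders in the IAO basis, at B3LYP-D3(BJ)/def2-SVP. The transition state is early in both members. Take the bond to N1: the share of its change in bond order that C9-N1 has made at the transition state of the difluoromethyl member, 44%, is larger than that at the transition state of the methoxymethyl member, 27%. Then the bond to N2: the share of its change in bond order that C9-N2 has made at the transition state of the methoxymethyl member, 43%, is larger than that at the transition state of the difluoromethyl member, 29%. Where the step ends, the reaction energy in electronic energy between the separate, relaxed molecules of the two sides at ωB97M-V/def2-TZVP//B3LYP-D3(BJ)/def2-SVP in the gas phase for the methoxymethyl member, -0.9 kcal/mol, and that for the difluoromethyl member, -1.8 kcal/mol, are about the same.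

The charges remain, beginning with the ring carbon: the charge on C9 at the transition state of the methoxymethyl member, 0.16 e, and that at the transition state of the difluoromethyl member, 0.15 e, are about the same. On the nitrogen side of the ring, the charge on N1 at the transition state of the methoxymethyl member, -0.03 e, is more positive than that at the transition state of the difluoromethyl member, -0.13 e, and the charge on N2 at the transition state of the methoxymethyl member, -0.15 e, is more negative than that at the transition state of the difluoromethyl member, -0.02 e.

Does the charge on N2 go along with the barrier in this pair?

In this pair the lower barrier in electronic energy above the reactant at its lowest located minimum at ωB97M-V/def2-TZVP//B3LYP-D3(BJ)/def2-SVP in the gas phase goes with the less negative charge on N2 at the transition state.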